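What can be read off the structures before any number is asked for? The hydrogen member is `N/[CH:1]=[C:9](O)\[CH:8]=[CH:5]/O`, the methyl member `C[C:8](=[CH:5]/O)/[C:9](O)=[CH:1]\N`. In both, C1 bears an amino group, C5 and C9 each bear a hydroxyl group, and the four labelled carbons make a chain of two double bonds joined by C9-C8. The bond C5-C1 forms, closing a ring of four atoms, as in `N[CH:1]1[CH:5](O)[CH:8]=[C:9]1O` and `C[C:8]1=[C:9](O)[CH:1](N)[CH:5]1O`. Between reactant and product C9-C1 drops to a single bond, C9-C8 rises to a double bond, and the bond between C5 and C8 drops to a single bond.

Where does the one change sit? The varied group stands on C8. C8 takes no part in the new bond; it is bonded to C5, which does.

What would one expect from that? The forecaster reasoned that the methyl group would sit on a double bond with one substituent more in the product than in the reactant. It reasoned that the transition state should inherit part of that stabilisation. The forecaster thought the methyl group would also push the chain toward the curled shape that closure needs. Against this it expected some cost from the methyl group pressing on the neighbouring hydroxyl groups. On balance the forecaster expected the help to outweigh the cost.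

What must be fixed before an energy can be quoted? The convention: unless something else is named, an energy here is an electronic energy at B3LYP-D3/TZVP in the gas phase, and a barrier is counted from the reactant as the data set optimised it on its own. The energies are the RGD1 data set's own, at B3LYP-D3/TZVP; the set assigned each saddle point to its reaction with a trained classifier and reports no path followed from any of them at a DFT level; bond orders and charges are ours, at B3LYP-D3(BJ)/def2-SVP on the data set's geometries.

How high are the two barriers? On that question, the blind forecast that the methyl member would have the lower barrier does not hold: the barrier in electronic energy at B3LYP-D3/TZVP in the gas phase (above the reactant as the data set optimised it on its own) for the hydrogen member, 52.1 kcal/mol, and that for the methyl member, 52.6 kcal/mol, are about the same. For the gap itself, the barrier in electronic energy at B3LYP-D3/TZVP in the gas phase (above the reactant as the data set optimised it on its own) of the methyl member and that of the hydrogen member lie 0.5 kcal/mol apart, which counts as about the same.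

How long is the forming bond at each saddle point? The calculation gives this comparison: C5-C1 at the transition state of the hydrogen member, 2.34 Å, and that bond at the transition state of the methyl member, 2.35 Å, are about the same. Where does each saddle point stand between its two sides? According to the calculation, the transition state is central in both members.

What does the ring closure cost or return overall in each member? By the calculation, the reaction energy in electronic energy at B3LYP-D3/TZVP in the gas phase (between the molecules of the two sides, each as the data set optimised it on its own) for the methyl member, 7.0 kcal/mol, is lower than that for the hydrogen member, 9.0 kcal/mol.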